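A blind forecast of this step rests on the structures, the bonds that change, the level and the medium; no computed number enters it. The reaction as drawn is `Cc1ccc[n:8]c1.CO[CH2:2][Br:9]>>CO[CH2:2][n+:8]1cccc(C)c1.[Br-:9]`. As drawn, from left to right, this step is a Menshutkin-type alkylation of an azine at nitrogen by an alkyl halide. Partner A is `Cc1ccc[n:8]c1`, which bears N8, and partner B is `CO[CH2:2][Br:9]`, which bears C2 and Br9. In partner A, N8 is the nitrogen of a six-membered ring. One ring carbon lies between N8 and the carbon that bears the methyl group, and neither ring atom next to N8 carries a substituent. Partner B holds no ring: its chain runs from the methyl carbon through the oxygen to the methylene carbon C2 and on to Br9. The N8-C2 bond forms and the C2-Br9 bond breaks. The drawn product is a cation with a formal positive charge on N8, beside a bromide anion.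

From these structures the forecaster reasoned that the methoxy oxygen would donate a lone pair into C2 as bromide left. It reasoned that this oxygen would give the transition state strong cationic character at C2. The forecaster expected a low barrier above the complex of the two partners. Bromide should be an excellent leaving group, the oxygen should support the cationic carbon, and the polar medium should stabilise the separating charges. The forecaster expected a long C2-Br9 distance at the saddle point. The N8-C2 distance should also be fairly long. The forecaster reasoned that a carbon of this kind would need no strong bonding from nitrogen to reach the saddle point. It pictured bond breaking running ahead of bond formation. It concluded that the transition state would be central overall, neither reactant-like nor ion-pair-like.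

For the calculated energies, unless something else is named, an energy here is a free energy (harmonic, 1 atm) at B3LYP-D3(BJ)/ma-def2-SVP (with p functions on hydrogen) in a conductor-like polarizable continuum model of acetonitrile, and a barrier is counted from the complex of the two partners; the geometries were optimised in that medium too. How high is the climb? The calculation gives a barrier in free energy (harmonic, 1 atm) above the complex of the two partners at B3LYP-D3(BJ)/ma-def2-SVP (with p functions on hydrogen) in a conductor-like polarizable continuum model of acetonitrile that comes to 5.7 kcal/mol. The blind forecast of 11.0 kcal/mol for the barrier in free energy (harmonic, 1 atm) above the complex of the two partners at B3LYP-D3(BJ)/ma-def2-SVP (with p functions on hydrogen) in a conductor-like polarizable continuum model of acetonitrile lies 5.3 kcal/mol over the calculated value. The structure at the top has a single imaginary frequency of 210i cm-1. The step as a whole comes to a reaction energy of -19.1 kcal/mol in free energy (harmonic, 1 atm) between the minima at the two ends of the path at B3LYP-D3(BJ)/ma-def2-SVP (with p functions on hydrogen) in a conductor-like polarizable continuum model of acetonitrile.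

What do the two bonds look like at the top? The path opens with C2-Br9 at 2.08 Å at the reactant end of the path. The optimised structure has C2-Br9 at 2.55 Å at the transition state. The forecast of 2.60 Å for C2-Br9 is 0.05 Å longer than the calculated value and counts as a hit. For the forming bond, the same structure has N8-C2 at 2.49 Å. The forecast of 2.20 Å for N8-C2 is 0.29 Å shorter than the calculated value. That bond closes the path with N8-C2 at 1.50 Å at the product end of the path. Across the central carbon the reacting atoms make an angle N8-C2-Br9 of 159° at the transition state.

The frontier orbitals of the pairing that runs from the nitrogen partner to the bromide partner are the HOMO of partner A at -7.2 eV and the LUMO of partner B at -0.9 eV. The reverse pairing has the HOMO of partner B at -7.7 eV and the LUMO of partner A at -1.2 eV. The gap from the HOMO of partner A to the LUMO of partner B, 6.3 eV, is smaller than the gap from the HOMO of partner B to the LUMO of partner A, 6.6 eV.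

How does the charge move between the partners? Charges are IAO charges and bond orders are Wiberg bond orders in the IAO basis. The ring nitrogen enters as N8 with a charge of -0.31 e at the reactant end of the path and appears next as N8 with a charge of -0.26 e at the transition state. The methylene carbon enters as C2 with a charge of -0.03 e at the reactant end of the path and appears next as C2 with a charge of 0.10 e at the transition state. The leaving atom enters as Br9 with a charge of -0.25 e at the reactant end of the path and appears next as Br9 with a charge of -0.68 e at the transition state. Counted by molecule, partner A has given up 0.11 e of charge at the transition state, and partner B has taken up 0.11 e of charge at the transition state.

How far has each bond come? Along the path the bonds change in one stage. The motion over the top divides as follows: N8-C2 makes up 47% of the stretching of the two forming and breaking bonds in the imaginary mode, and C2-Br9 makes up 53% of the stretching of the two forming and breaking bonds in the imaginary mode. The optimised structure carries N8-C2 with a bond order of 0.13 at the transition state and C2-Br9 with a bond order of 0.40. N8-C2 has covered 14% of the way to its product bond order, and C2-Br9 has covered 52% of the way to its product bond order. On average the two forming and breaking bonds stand at 33% of their change in bond order. The calculation also assigns a synchronicity of 0.42 at the transition state. At the transition state, N8-C2 is less advanced than C2-Br9. The blind forecast that the transition state would be central does not hold: the saddle point is early.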